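In the step `CC[C@@:1]1(C2CC2)[CH2:2][C:7](=O)[O:9]1>>CC[C:1](C1CC1)=[O:9].O=[C:7]=[CH2:2]`, C1 carries an ethyl group and a cyclopropyl group, C2 is a methylene carbon with two hydrogens and no other substituent, C7 carries a carbonyl oxygen, and O9 is the oxygen between C7 and C1. As drawn, from left to right, this step is a [2+2] cycloreversion of a beta-lactone to a ketene and a carbonyl compound. The reactant, `CC[C@@:1]1(C2CC2)[CH2:2][C:7](=O)[O:9]1`, is a lactone with a four-membered ring of three carbons and one oxygen. Its ring bonds are C2-C1, C2-C7, O9-C7 and C1-O9. C1 is the one stereocentre of the reactant, and its four bonds run to the ethyl group, the cyclopropyl group, C2 and O9. The cyclopropyl group is a three-membered carbon ring attached to C1 through one of its ring carbons. None of the bonds inside the ethyl and cyclopropyl groups changes. C7 is the carbonyl carbon of the lactone, bonded to C2, to O9 and to its carbonyl oxygen, which lies outside the ring. Two ring bonds break: C2-C1, which joins the substituted carbon to the methylene carbon, and O9-C7, which joins the ring oxygen to the carbonyl carbon. These two bonds share no atom, so the ring opens into two fragments of two ring atoms each, C1 with O9 and C2 with C7. C1-O9 rises to a double bond, and the fragment with C1 is the ketone `CCC(=O)C1CC1`, which holds no stereocentre. C2-C7 rises to a double bond, and the other fragment is ketene, `[CH2:2]=[C:7]=O`, in which C7 bears double bonds to C2 and to its oxygen. Geometries from B3LYP-D3(BJ)/def2-SVP; on them electronic energies in the gas phase, barriers from the reactant at its lowest located minimum. From B3LYP-D3(BJ)/def2-SVP to ωB97M-V/def2-TZVP this step's barrier goes from 48.2 kcal/mol to 52.9 kcal/mol: by +4.7 kcal/mol. Over 161 steps of the class, computed alike, that change has a median of +5.4 kcal/mol; its middle eight tenths run from +3.5 kcal/mol to +7.9 kcal/mol: this step lies inside that span. A next step of this class computed alike: its barrier at B3LYP-D3(BJ)/def2-SVP plus the class's median, give or take 2.5 kcal/mol, is what to expect at ωB97M-V/def2-TZVP: it held in eight of ten or more of these steps. This step's own sum, 53.6 kcal/mol, misses its barrier at ωB97M-V/def2-TZVP by 0.7 kcal/mol: within the allowance.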